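The reaction to follow is `O=[C:3]=[C:6](F)F.Fc1ccccc1C[C:8]#[CH:2]>>O=[C:3]1[C:6](F)(F)[CH:2]=[C:8]1Cc1ccccc1F`. In `O=[C:3]=[C:6](F)F` the central carbon C3 carries the oxygen atom through a double bond and is joined by another double bond to C6, and C6 bears two fluorine atoms. In `[CH:2]#[C:8]Cc1ccccc1F` the triple bond joins C2, the terminal carbon with its one hydrogen, to C8, and C8 bears a methylene group that links the alkyne to a benzene ring; this ring carries a fluorine atom on the carbon next to the point of attachment. As drawn, from left to right, this step is a [2+2] cycloaddition of a ketene with an alkyne to a cyclobutenone.

On the right of the arrow C6 is bonded to C2 and C3 to C8, so two bonds form, C3-C8 and C6-C2. The drawn product holds a four-membered ring. C3 keeps its oxygen atom, C6 keeps both fluorine atoms, C2 keeps its hydrogen and C8 keeps the methylene group. In the drawing C6-C3 drops to a single bond, and C8-C2, a triple bond on the left, is a double bond on the right. The drawing leaves open how high the climb is, where its summit stands and in what sequence the two new bonds appear.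

For the numbers that follow, the level is B3LYP-D3(BJ)/def2-SVP in the gas phase, the energies are given in electronic energy and a barrier is counted from the complex of the two partners, unless something else is named. Likewise, by bond order is meant the Wiberg bond order in the IAO basis, by charge the IAO charge. For C6-C2 and C3-C8, at 1% of the stretch of the path in which the bonds change, the electronic energy at B3LYP-D3(BJ)/def2-SVP in the gas phase is 5.3 kcal/mol above the complex of the two partners, with C6-C2 at 2.92 Å (bond order 0.02), C3-C8 at 2.42 Å (0.09).

Where does the transition state lie on this stretch? The transition state lies at 17% of the stretch of the path in which the bonds change. How far have the forming bonds come there? At the transition state the two forming bonds stand, on average, at 23% of their change in bond order; under 40% counts as early and over 60% as late, so it is early; the per cent of the stretch measures something else, the place on the way. Which of the two new bonds has come further? At the transition state, C3-C8 is further along than C6-C2. The saddle point stands at a barrier of 9.3 kcal/mol in electronic energy above the complex of the two partners at B3LYP-D3(BJ)/def2-SVP in the gas phase. Recomputed on the same geometry, the climb comes out as a barrier of 11.5 kcal/mol in electronic energy above the complex of the two partners at ωB97M-V/def2-TZVP//B3LYP-D3(BJ)/def2-SVP in the gas phase.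

The path runs in two stages through a single transition state, with no minimum between them. Do C3-C8 and C6-C2 change together or one after the other? Along the path C3-C8 changes before C6-C2. In terms of progress, C3-C8 reaches half of its change at 21% of the stretch of the path in which the bonds change, and C6-C2 reaches half of its change at 66% of that stretch.

For C6-C2 and C3-C8 again, at 99% of the stretch of the path in which the bonds change, the electronic energy at B3LYP-D3(BJ)/def2-SVP in the gas phase is 29.7 kcal/mol below the complex of the two partners, with C6-C2 at 1.62 Å (bond order 0.92), C3-C8 at 1.49 Å (0.96). The path goes on beyond the point at 99% of that stretch: the energy there is still 37.3 kcal/mol above the minimum at the product end of the path. The step has a reaction energy of -67.0 kcal/mol in electronic energy between the minima at the two ends of the path at B3LYP-D3(BJ)/def2-SVP in the gas phase.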